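A: Every bond in these molecules stays in place across the step, every stereocentre keeps its configuration, and each molecule ends as the drawing it began as.

B: Then what moves?

A: The step, each time, is a turn around the carbon-nitrogen bond in a tertiary amide.

B: All our structures and energies have a single origin.

A: OrbMol v2 (a neural network potential) produced both energies and geometries.

B: Start us off with the first molecule.

A: Take `n1c(C)sc(c1C)-c1csc(n1)Nc1cc[c:6](cn1)[C:2]([N:3]1[C@@H:5](C)CCC[C@@H:4]1C)=[O:1]`, case A. Its carbonyl carbon C2 holds O1 and the pyridine carbon C6, while N3 belongs to a piperidine ring in which C4 and C5, both bonded to N3, each bear a methyl group. Away from the amide, an amino bridge links the pyridine to a thiazole, which bonds in turn to a dimethylthiazole.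

B: C5 and C4 of case A trade places: C5 is on the side of O1 at the outset, C4 at the finish. C6-C2 of case A turns as well on the way. At the outset C2-N3 of case A is 1.39 Å, at the top 1.43 Å, at the finish 1.37 Å.

A: Next comes `c1cc(c(cc1-n1c2c(c(n1)C)C(=O)[CH2:10][N:7]([CH2:8]2)[C:9](=[O:11])C(C)C)NCCCOC)C(N)=O`, case B. Here C9 holds O11 and an isopropyl group, and N7 sits in a ring fused to a pyrazole, with C8 bonded to a pyrazole carbon and C10 bonded to a ketone carbon. A pyrazole nitrogen carries a benzene ring, which bears a primary amide and, on the neighbouring carbon, a methoxypropylamino chain.

B: At the outset C10 of case B stands on the side of O11, and at the finish C8 does. C9-N7 of case B moves from 1.38 Å through 1.45 Å at the top to 1.38 Å.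

A: Finally, `c1(c(-n2nccn2)ccc(c1)C)[C:13]([N:16]1[C@@H:12](CC[C@H]([CH2:14]1)/C=C/c1ccc(cn1)F)C)=[O:15]`, case C. Its C13 holds O15 and a benzene ring that carries a methyl group and, on the carbon next to the attachment point, a triazole. N16 belongs to a piperidine ring, where C12 bears a methyl group and C14 is a methylene beside the ring carbon carrying an alkene that leads to a fluoropyridine.

B: C12 and C14 of case C trade places: C12 is on the side of O15 at the outset, C14 at the finish. At the outset C13-N16 of case C is 1.36 Å, at the top 1.43 Å, at the finish 1.36 Å.

A: These molecules differ in more than the groups next to the axis.

B: How do the barriers rank?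

A: Energies are gas-phase electronic energy, counted from the starting minimum.

B: The computation shows a saddle point 7.7 kcal/mol above the start for case A. Then comes a 14.0 kcal/mol barrier for case B. Last stands a climb of 22.3 kcal/mol to the saddle point for case C.

A: One starting conformer of each molecule was followed.

B: Counted from the start, the final form of case A is 1.4 kcal/mol higher. End minus start of case B comes to 0.6 kcal/mol, and the two count as level. The second minimum of case C sits 4.0 kcal/mol above the first.

A: One transition state was located per molecule, and others may exist.

B: The reference behind our numbers deserves a word too.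

A: OrbMol v2 approximates ωB97M-V in def2-TZVPD.

B: Then the ranking for these paths can be stated.

A: From the lowest barrier to the highest the order is case A, case B, case C.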